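Look at the reactant, `[H]/N=[CH:2]\[N:8]=[C:7](\N)[C:6]#C`, and ask what sits around the four labelled atoms. C2 is an imine carbon: it carries a hydrogen, a double bond to an imine nitrogen, and a single bond to N8. N8 is the bridge, doubly bonded to C7. C7 carries an amino group and the ethynyl group, whose inner carbon is C6. Now set the products beside it: `N[C:7]#[N:8]` and `[H]/N=[CH:2]\[C:6]#C`. Which bonds differ between the two pictures? C2-C6 forms. C7-C6 breaks. C2-N8 breaks. The amino group remains on C7 and the imine nitrogen remains on C2. You can see that C2, N8, C7 and C6 make a ring of four atoms at the saddle point.

What would you guess from the structures alone? A forecaster who saw no number tried it. The forecaster reasoned that the amino lone pair and the N8 lone pair push electron density toward the new nitrile as C2-N8 stretches. It reasoned that the imine nitrogen on C2 could steady electron deficiency at C2, so that C2 would accept the migrating carbon C6. The forecaster concluded that the cleavage of C2-N8 would be the further advanced of the two breaking bonds, with C6 expected to be still fairly attached to C7. It also expected C2-N8 to be stretched further than C7-C6, whose distance should be somewhat shorter. For the barrier, the forecaster argued that two sigma bonds would be loosened in a four-centre geometry, with only partial compensation expected from the nascent nitrile. It thought that the in-plane pi system of the alkyne could bridge both carbons, which would ease the cost.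

Now the saddle point itself. How long are the three bonds there? The calculation gives 1.80 Å for C2-C6 and 1.69 Å for C7-C6 and 1.97 Å for C2-N8 at the transition state. On the bond to the bridging nitrogen: the forecast of 2.05 Å for C2-N8 was 0.08 Å too long, which counts as a hit. On the bond that ties the ethynyl group to C7: the forecast of 1.92 Å for C7-C6 was 0.23 Å too long.

Lengths of different kinds of bond are awkward to set side by side, and bond orders help you here. A word on definitions: bond orders are Wiberg bond orders in the IAO basis and charges are IAO charges, at B3LYP-D3(BJ)/def2-SVP on the data set's geometries. How far has each bond come? The calculation finds that C2-N8 has made 66% of its change in bond order at the transition state, that C7-C6 has made 40% of its change in bond order, and that C2-C6 has made 48% of its change in bond order. On the two breaking bonds: the blind forecast that C2-N8 would be further along than C7-C6 at the transition state holds: at the transition state, C7-C6 is less advanced than C2-N8. What about the nitrile in the making? The calculation shows C7-N8 with a bond order of 2.04 at the transition state. Where does the charge sit in the ring? You find a charge of -0.44 e on N8 and a charge of 0.17 e on C2. And which side does the saddle point look like? In the calculation, on average the three forming and breaking bonds stand at 51% of their change in bond order, and this is a central transition state.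

Only now do we ask about heights. The convention comes before the numbers: energies are given in electronic energy at B3LYP-D3/TZVP in the gas phase, unless something else is named, and a barrier is counted from the reactant as the data set optimised it on its own. The saddle point and the energies, at B3LYP-D3/TZVP, come from the RGD1 data set, which assigned the saddle point to this reaction with a trained classifier and reports no path followed from it at a DFT level; ours, on the data set's geometries, are the bond orders and charges, at B3LYP-D3(BJ)/def2-SVP. How high is the climb? The calculation gives a barrier in electronic energy at B3LYP-D3/TZVP in the gas phase (above the reactant as the data set optimised it on its own) that comes to 97.6 kcal/mol. On that height: the blind forecast of 47.0 kcal/mol for the barrier in electronic energy at B3LYP-D3/TZVP in the gas phase (above the reactant as the data set optimised it on its own) was 50.6 kcal/mol too low. How do the two sides compare? The calculation gives a 20.4 kcal/mol reaction energy in electronic energy at B3LYP-D3/TZVP in the gas phase (between the molecules of the two sides, each as the data set optimised it on its own). And for the way back, from cyanamide and the ethynyl imine, you have a 77.3 kcal/mol reverse barrier in electronic energy at B3LYP-D3/TZVP in the gas phase (above the separate products, each as the data set optimised it on its own).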